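The reactant end of the path holds the diazo compound `COC(=O)[C:9](C(=O)OC)=[N+:3]=[N-:8]` and the alkyne `c1cc([C:1]#[CH:7])ccn1`, each with its bonds as drawn. In the diazo compound, C9 carries two ester groups and is joined to N3, and N3 is joined to the terminal N8; as drawn, N3 bears a positive formal charge and N8 a negative one. In the alkyne, C1 carries the pyridine ring, C7 carries the one hydrogen, and a triple bond joins the two.

Drawn as one step, the reaction is `COC(=O)[C:9](C(=O)OC)=[N+:3]=[N-:8].c1cc([C:1]#[CH:7])ccn1>>COC(=O)[C:9]1(C(=O)OC)[N:3]=[N:8][C:1](c2ccncc2)=[CH:7]1`. The step drawn here, read from left to right, is a 1,3-dipolar cycloaddition of a diazo compound to an alkyne.

Two bonds form, C9-C7 and N8-C1. C9-N3 drops to a single bond. C7-C1 is drawn triple on the left and double on the right. The formal charges on N3 and N8 are gone on the right, and C9 carries four single bonds there. The product holds a five-membered ring, with both ester groups on one of its carbons and the pyridine ring on another.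

Lengths and bond orders carry the account of the two new bonds, and by bond order is meant the Wiberg bond order in the IAO basis. For the energies, unless something else is named, barriers are counted from the complex of the two partners and given in electronic energy, in the gas phase, at B3LYP-D3(BJ)/def2-SVP.

The atoms to look at are C9 and C7 on one side and N8 and C1 on the other. In the calculation, once 2% of the stretch of the path in which the bonds change lies behind, the electronic energy at B3LYP-D3(BJ)/def2-SVP in the gas phase has come to 16.3 kcal/mol above the complex of the two partners; C9-C7 measures 2.48 Å (bond order 0.07), N8-C1 measures 2.64 Å (0.04).

Where on this stretch does the transition state lie? The transition state lies at 34% of the stretch of the path in which the bonds change. How high does it stand? The climb to it comes out as a barrier of 26.0 kcal/mol at B3LYP-D3(BJ)/def2-SVP in the gas phase, in electronic energy, above the complex of the two partners. Beside that figure stands a barrier of 28.0 kcal/mol at ωB97M-V/def2-TZVP//B3LYP-D3(BJ)/def2-SVP in the gas phase, in electronic energy, above the complex of the two partners. How far have the bond changes come at that point? Judged by how far the bond changes have come at the transition state, 31% on average (under 40% early, over 60% late), the transition state is early; the per cent of the stretch says where it lies on the way, which is another measure. The path runs in one stage.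

Do C9-C7 and N8-C1 change together or one after the other? Along the path N8-C1 lags behind C9-C7. In numbers, C9-C7 reaches half of its change at 42% of the stretch of the path in which the bonds change, and N8-C1 reaches half of its change at 57% of that stretch.

The next point again concerns C9, C7, N8 and C1. The calculation finds that once 75% of the stretch of the path in which the bonds change lies behind, the electronic energy at B3LYP-D3(BJ)/def2-SVP in the gas phase has come to 1.3 kcal/mol above the complex of the two partners; C9-C7 measures 1.60 Å (bond order 0.90), N8-C1 measures 1.88 Å (0.71). At 75% of that stretch the path is not yet at its end: the energy there lies 32.0 kcal/mol above the minimum at the product end of the path. The calculation assigns the step a -30.7 kcal/mol reaction energy at B3LYP-D3(BJ)/def2-SVP in the gas phase, in electronic energy, between the minima at the two ends of the path.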